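`COC(=O)[C@H:1]([C@H](c1ccccc1)c1cc2cc(Br)ccc2nc1OC)[C:5]([N:3]1[CH2:2]CCC[CH2:4]1)=[O:6]`

Look first at the rings: a quinoline and a phenyl ring hang from a single benzylic carbon, and that carbon is bonded to C1, while a piperidine ring sits at the far end, joined through its nitrogen N3 to the carbonyl carbon C5. The quinoline carries a bromine on its benzo ring and a methoxy group on the carbon beside its ring nitrogen. C1 also holds a methyl ester and is bonded to C5. Here is the molecule, drawn alike at both ends of the step: `COC(=O)[C@H:1]([C@H](c1ccccc1)c1cc2cc(Br)ccc2nc1OC)[C:5]([N:3]1[CH2:2]CCC[CH2:4]1)=[O:6]`. The part to watch is C5-N3, with the piperidine ring swinging as a unit and C2 and C4, its ring carbons on N3, riding along. What happens here is a turn around the carbon-nitrogen bond of a tertiary amide. Every atom keeps its bonds as drawn. Behind energies and geometries stands OrbMol v2, which is a neural network potential.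

The forecaster, who had the drawing, the kind of step and a note on the starting form and no number, reasoned that the lone pair on N3 spilled into the carbonyl, giving C5-N3 partial double-bond character, and that turning the ring out of the carbonyl plane broke that overlap, leaving lost resonance as the bulk of the barrier. At the top of the barrier it pictured N3 going pyramidal, with its lone pair lying roughly in the carbonyl plane and the axis stretching to nearly a single bond. It took an ordinary dialkyl amide in the gas phase as its yardstick and then adjusted for a pair of effects. C1, loaded with an ester and a large benzylic group, pressed on the ring methylene C2 in the starting form, and the forecaster judged that part of this strain was released at the top of the barrier, which pulled the barrier down. The electron-withdrawing ester on C1 made the carbonyl a little more demanding of the nitrogen lone pair, pushing the barrier up, but not by enough to cancel that relief. The ring methylenes were constitutionally equivalent, so it took the final form to differ only through the chiral surroundings, to lie close in energy to the starting form, and to face about the same climb from either side. On that reasoning it settled on a barrier somewhat under the ordinary amide value.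

Now for what the calculation gave. Numbers mean gas-phase electronic energy, measured from the starting form. The turn passes over a saddle point 15.9 kcal/mol above the start. The barrier comes from a single starting conformer. The guess of 15.5 kcal/mol for the barrier turned out 0.4 kcal/mol too low. End minus start is -0.3 kcal/mol, too little to call one the lower. OrbMol v2 aims to copy ωB97M-V in def2-TZVPD. Next, follow the ring atoms around the axis. C4 and C2 trade places: C4 is on the side of O6 in the starting form, C2 in the final form. The torsion O6-C5-N3-C4 moves from about 0° in the starting form to 53° at the top of the barrier and to about -175° in the final form. The torsion angle O6-C5-N3-C2 reads -70° at the top of the barrier, against about -175° in the starting form and about -5° in the final form. At the top of the barrier both groups on N3 lean toward O6, one on each face of the carbonyl plane. Turn then to the shape at the nitrogen. The sum of the three bond angles at N3 reads about 330° at the top of the barrier, against 360° in the starting form and 359° in the final form. The bond lengths finish the picture. C5-N3 runs from 1.35 Å through 1.43 Å at the top of the barrier to 1.36 Å. On the axis at the transition state the forecaster named 1.45 Å, which is 0.02 Å too long. C5-O6 passes from 1.22 Å through 1.20 Å at the top of the barrier to 1.22 Å. In the starting form C5-C1 is 1.53 Å, at the top of the barrier 1.52 Å, in the final form 1.53 Å. Only one of the two ways over the top was calculated.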